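Notes on this one, for later. The forecaster could see the structures, the bonds that change, the level and the medium, and it could see no number of the calculation. So start where it started, with the drawing: `C1CO[B:8]([CH2:4][C:1]#[CH:5])O1.C1CC1[CH:3]=[O:7]>>C1CO[B:8]([O:7][C@H:3](C2CC2)[CH:5]=[C:1]=[CH2:4])O1`.

The step drawn here, read from left to right, is a propargylboration of an aldehyde, in which the far end of the triple bond takes the carbonyl carbon over a ring of six.

Partner A is `[CH:5]#[C:1][CH2:4][B:8]1OCCO1`, which bears C1, C4, C5 and B8, and partner B is `[O:7]=[CH:3]C1CC1`, which bears C3 and O7.

Reading the structures: B8 sits in a five-membered ring with two oxygens and also holds the methylene carbon C4. C4 is bonded to C1, and C5-C1 is the triple bond, with C5 at its far end. In partner B, C3 is the carbonyl carbon, double-bonded to O7 and carrying the cyclopropyl group. Two bonds form, C5-C3 and B8-O7, and C4-B8 breaks. O7-C3 drops to a single bond and C1-C4 rises to a double bond, and in the product C1 stands between two double bonds.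

The forecaster reasoned that a closed-shell transfer with no charged intermediate should have a moderate barrier. It expected the two ring oxygens on boron to temper its Lewis acidity and to raise the barrier somewhat. It judged that the ring of six would keep the step well organized. The forecaster judged that the cyclopropyl group would neither block the approach nor greatly slow the carbonyl.

On the geometry, the forecaster argued that oxygen lone pairs would find the empty boron orbital readily. It expected B8-O7 to be fairly short at the transition state, on its way to a full single bond. The forecaster reasoned that the carbon framework would reorganize its pi system only once the new carbon-carbon bond had substantially formed. It expected C4-B8 to be stretched only modestly. The forecaster concluded that the transition state should sit roughly midway between reactant and product, neither clearly early nor late.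

Now the calculation, energies to begin with. Unless something else is named, an energy here is an electronic energy at PBE0-D3(BJ)/def2-TZVP on geometries from B3LYP-D3(BJ)/def2-SVP in the gas phase, and a barrier is counted from the complex of the two partners. A side figure comes up for orientation: the calculation gives a 3.9 kcal/mol barrier in electronic energy above the separated molecules at B3LYP-D3(BJ)/def2-SVP in the gas phase. The main figure for this step is a 12.5 kcal/mol barrier in electronic energy above the complex of the two partners at PBE0-D3(BJ)/def2-TZVP//B3LYP-D3(BJ)/def2-SVP in the gas phase. The blind forecast of 18.0 kcal/mol for the barrier in electronic energy above the complex of the two partners at PBE0-D3(BJ)/def2-TZVP//B3LYP-D3(BJ)/def2-SVP in the gas phase was 5.5 kcal/mol too high. Over the whole path there is a reaction energy in electronic energy between the minima at the two ends of the path at PBE0-D3(BJ)/def2-TZVP//B3LYP-D3(BJ)/def2-SVP in the gas phase that comes to -32.7 kcal/mol.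

Getting the two molecules into shape has its price: the electronic distortion energy of partner B at B3LYP-D3(BJ)/def2-SVP in the gas phase, 12.8 kcal/mol, is smaller than that of partner A, 44.5 kcal/mol. Set against that stands an electronic interaction energy of -53.5 kcal/mol between the two distorted partners at the transition state at B3LYP-D3(BJ)/def2-SVP in the gas phase. On the frontier orbitals, the gap from the HOMO of partner A to the LUMO of partner B at B3LYP-D3(BJ)/def2-SVP, 6.3 eV, is smaller than the gap from the HOMO of partner B to the LUMO of partner A at B3LYP-D3(BJ)/def2-SVP, 8.0 eV.

Now the saddle point itself. The bond orders are of Wiberg's kind, in the IAO basis, at B3LYP-D3(BJ)/def2-SVP. For the boron-oxygen contact, the optimised structure has B8-O7 measuring 1.52 Å at the transition state. The forecast of 1.66 Å for B8-O7 was 0.14 Å too long, which counts as a hit. The path ends with B8-O7 measuring 1.35 Å at the product end of the path. The carbon-boron bond starts out with C4-B8 measuring 1.58 Å at the reactant end of the path and reaches C4-B8 measuring 1.76 Å at the transition state. The forecast of 1.74 Å for C4-B8 was 0.02 Å too short, which counts as a hit. The new carbon-carbon bond has C5-C3 measuring 2.18 Å, and then C5-C3 measuring 1.52 Å at the product end of the path.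

Lengths aside, the same structure carries a C5-C3 bond order of 0.31 at the transition state, a B8-O7 bond order of 0.74 and a C4-B8 bond order of 0.64. The framework around them carries a C1-C4 bond order of 1.27, a C5-C1 bond order of 2.47 and an O7-C3 bond order of 1.37.

How far has each bond come? Bond by bond, B8-O7 stands at 65% of its change in bond order; C5-C3 stands at 32% of its change in bond order; C4-B8 stands at 32% of its change in bond order. Along the path B8-O7 changes before C5-C3, and along the path B8-O7 changes before C4-B8. The three forming and breaking bonds have made 43% of their change in bond order on average at the transition state, and the structure has a synchronicity of 0.74 at the transition state. On the overall look of the saddle point, the blind forecast that the transition state would be central holds: this is a central transition state.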